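Begin at the reactant end of the path, before any bond has started to change. What lies in front of you is one neutral molecule, and the step as drawn runs `FC(F)(F)[C:1]1=[CH:8][CH2:6]C[CH2:7]1>>FC(F)(F)[C:1]1=[CH:7]C[CH:6]=[CH:8]1.[H][H]`. The step drawn here, read from left to right, is a loss of dihydrogen from a five-membered ring (a 1,4-elimination across the ring).

Look at the reactant, `FC(F)(F)[C:1]1=[CH:8][CH2:6]C[CH2:7]1`. Walk round its ring and you count five atoms: C1, C8, C6, an unlabelled methylene carbon, and C7, which closes back onto C1. One double bond stands in this ring, between C1 and C8. C6 and C7 each carry two hydrogens, and one hydrogen on each is named here after its carbon: H6 on C6, H7 on C7. These are the two carbons that give up hydrogen. Where do they stand relative to each other? The unlabelled methylene carbon lies between them on one way round the ring; on the other way round you pass through C8 and C1.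

And what does the step bear at its reacting atoms? The trifluoromethyl group sits on C1, one end of the double bond, and C1 is bonded directly to C7. So that group stands on a reacting atom and right next to a carbon that gives up hydrogen. C8 carries one hydrogen and no other group. C6 and C7 carry nothing beyond their hydrogens.

Which bonds change? Two bonds break: H6-C6 and C7-H7. One bond forms: H6-H7, the new bond of dihydrogen, `[H][H]`. No carbon-carbon bond of the ring breaks, so the ring stays whole. Three of its bonds change order: C6-C8 rises to a double bond, C1-C7 rises to a double bond, and C8-C1 drops to a single bond.

What is left on the other side? You have `FC(F)(F)[C:1]1=[CH:7]C[CH:6]=[CH:8]1`, a five-membered ring with two double bonds, joined through the single bond between C8 and C1. The trifluoromethyl group still stands on C1, now double-bonded to C7. The unlabelled methylene carbon keeps its two hydrogens and takes part in none of the bond changes. All six bond changes sit on the atoms C1, C7, C6, C8, H6 and H7.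

Counted from the minimum at the reactant end of the path, the energies are electronic, at B3LYP-D3(BJ)/def2-SVP in the gas phase; how far a bond has come is measured by the share made of its change in Wiberg bond order from end to end of the path. 62.2 kcal/mol up to the saddle point, +32.5 kcal/mol from end to end of the path. At the saddle point H6-H7 measures 0.98 Å (bond order 0.50), H6-C6 measures 1.59 Å (bond order 0.38) and C7-H7 measures 1.57 Å (bond order 0.39). 56%: so far, on the mean, the three forming and breaking bonds have come at the saddle point; over 128 steps of the class, computed alike, the median is 47%, and the middle eight tenths run from 45% to 55%: this step lies at the upper edge of that span, within a point of its end. Of these steps the half with a reaction energy of +10.1 kcal/mol or under has its saddle points at a median of 45%, the other half at 48%: in this class the bonds have come less far at the saddle points of the less uphill steps; this step is of the more uphill half. Beside two other classes computed alike, from the most downhill on, each with its median reaction energy and the median of how far the bonds have come at its saddle points: a diimide reduction of an alkyne, 67 steps: -89.5 kcal/mol, 15%; a ring closure of an alpha-diazoimine to a 1,2,3-triazole, 54 steps: -22.4 kcal/mol, 20%; this step's class, 128 steps: +10.1 kcal/mol, 47%. Within 8 points of the median of this step's class: there lie eight of ten or more of its steps, and so much a next step of the class has to allow for; less far the less uphill that next step is.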